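`Cl[C:3](=[CH2:1])[CH:7]=[O:8].C1C[CH:9]=[CH:2]O1>>Cl[C:3]1=[CH:7][O:8][C@H:9]2CCO[C@H:2]2[CH2:1]1`

`F[C:3](=[CH2:1])[CH:7]=[O:8].C1C[CH:9]=[CH:2]O1>>F[C:3]1=[CH:7][O:8][C@@H:9]2CCO[C@@H:2]2[CH2:1]1`

Taken from left to right as drawn, the one reaction is a hetero-Diels-Alder reaction of a heterodiene with an alkene and so is the other.

The chloro member and the fluoro member share one partner on the left-hand side: a five-membered ring that holds one oxygen and a double bond between C2 and C9, with the ring oxygen on C2. The other partner in each member is a chain of three carbons, C1, C3 and C7, ending in the aldehyde oxygen O8, with double bonds between C1 and C3 and between C7 and O8. The right-hand side of each member is a single molecule of two fused rings: the five-membered ring from the left-hand side and a new six-membered ring of C1, C3, C7, O8, C9 and C2. Two bonds form, C1-C2 and O8-C9. C2-C9 drops to a single bond, C1-C3 and C7-O8 each drop to a single bond, and C3-C7 rises to a double bond. The one group that changes is the halogen: chlorine in the chloro member, fluorine in the fluoro member. On both sides it sits on C3, an atom whose bonds change. C3 takes no new partner itself; its neighbour C1 carries the new bond C1-C2, and O8-C9 lies further off, beyond C7.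

Two reaction energies within 1.0 kcal/mol of each other are too close to call; otherwise the more negative one is named as the lower; the four numbers rest on the structures optimised in the gas phase; for both members the reaction energy is taken between the separate, relaxed molecules of the two sides, right-hand side less left-hand side; what is compared throughout is the electronic reaction energy at B3LYP-D3(BJ)/def2-SVP.

For the reaction energy in the gas phase the calculation returns -31.8 kcal/mol for the chloro member and -29.6 kcal/mol for the fluoro member: the chloro member is lower in reaction energy by 2.2 kcal/mol.

In a conductor-like polarizable continuum model of toluene, -31.2 kcal/mol is computed as the reaction energy of the chloro member, -28.9 kcal/mol as that of the fluoro member; the two differ by 2.3 kcal/mol, with the chloro member the lower.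

The fluoro member's reaction energy less the chloro member's equals the energy of an exchange on paper, in which the fluoro member's reaction runs forwards and the chloro member's backwards.

The step from the gas phase to the conductor-like model of toluene changes the reaction energy of the chloro member by +0.6 kcal/mol and that of the fluoro member by +0.7 kcal/mol; the difference reads +2.2 kcal/mol in the gas phase and +2.3 kcal/mol in the conductor-like model of toluene and so changes by 0.1 kcal/mol.

The count for this class covers 112 pairs built from 141 reactions: the median shift of a reaction energy is 1.4 kcal/mol in size, the median change of a difference 0.3 kcal/mol; eight in ten differences change by 0.7 kcal/mol or less; ranking is possible in the gas phase for 76 pairs: in the conductor-like model of toluene the ranking comes out the same in 74, opposite in none, too close to call in 2; this pair is part of that count.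

Looking ahead to the next pair of this class, the difference in the gas phase is kept as the estimate in the conductor-like model of toluene, with 0.7 kcal/mol either way covering eight cases out of ten; of the 76 ranked pairs the ranking survives in 74; for a single reaction energy the median shift is 1.4 kcal/mol, two times the difference's 0.3 kcal/mol or more; agreement between the two settings is counted; the accuracy of the continuum model is a separate matter.

In this pair the difference changes by 0.1 kcal/mol, within the rule's 0.7 kcal/mol; and the chloro member keeps the lower reaction energy from the gas phase to the conductor-like model of toluene.

How often such an estimate holds was counted on some computed cases of the class; for further cases it may hold less often.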